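`C[N-:2][N+:5]#[C:8]C(F)(F)F.COC(OC)[C:7]#[CH:9]>>COC(OC)[c:7]1[c:8](C(F)(F)F)[n:5][n:2](C)[cH:9]1`

`C[N-:2][N+:5]#[C:8]C(F)(F)F.Fc1c(F)c(F)c([C:7]#[CH:9])c(F)c1F>>C[n:2]1[n:5][c:8](C(F)(F)F)[c:7](-c2c(F)c(F)c(F)c(F)c2F)[cH:9]1`

Taken from left to right as drawn, the one reaction is a 1,3-dipolar cycloaddition of a nitrile imine to an alkyne and so is the other.

The dimethoxymethyl member and the pentafluorophenyl member start from the same nitrile imine: a methyl group on N2, N2 bonded to N5, N5 triple-bonded to C8, and a trifluoromethyl group on C8. N2 carries the formal negative charge and N5 the formal positive one. The other molecule on the left-hand side is, in each member, a terminal alkyne, with C7 triple-bonded to C9 and a hydrogen on C9. The right-hand side of each member is one molecule, built on a five-membered ring of C7, C8, N5, N2 and C9, with no formal charges. Two bonds are new on that side: C8-C7 forms and N2-C9 forms. The triple bonds C8-N5 and C7-C9 of the left-hand side are gone, and those atom pairs are joined by ring bonds on the right-hand side.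

The one group that is changed sits on C7, an atom whose bonds change. On the left-hand side it stands on the alkyne carbon, and on the right-hand side on the ring carbon next to C8. In the dimethoxymethyl member it is a carbon bearing one hydrogen and two methoxy groups, bonded to C7 through that carbon. In the pentafluorophenyl member it is a benzene ring bearing five fluorines, bonded to C7 through a ring carbon.

Lower means more negative or less positive, and a lower member is named only where the two differ by more than 1.0 kcal/mol; the reaction energies compared are electronic ones, from the single level B3LYP-D3(BJ)/def2-SVP; right-hand side less left-hand side, taken between the separate, relaxed molecules of the two sides: that is either member's reaction energy; the four numbers rest on the structures optimised in the gas phase.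

The dimethoxymethyl member has a reaction energy of -119.7 kcal/mol in the gas phase, the pentafluorophenyl member one of -117.0 kcal/mol, so that the dimethoxymethyl member lies 2.7 kcal/mol lower.

In a conductor-like polarizable continuum model of acetonitrile the dimethoxymethyl member shows a reaction energy of -119.3 kcal/mol, the pentafluorophenyl member one of -117.2 kcal/mol: a difference of 2.1 kcal/mol, and the dimethoxymethyl member lies lower.

On paper, the pentafluorophenyl member's reaction forwards and the dimethoxymethyl member's backwards add up to an exchange, whose energy is the pentafluorophenyl member's reaction energy less the dimethoxymethyl member's.

The step from the gas phase to the conductor-like model of acetonitrile changes the reaction energy of the dimethoxymethyl member by +0.4 kcal/mol and that of the pentafluorophenyl member by -0.2 kcal/mol; with its sign, the difference is +2.7 kcal/mol before and +2.1 kcal/mol after the change, 0.6 kcal/mol apart.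

In this class, where 114 pairs of 136 reactions are counted, 0.6 kcal/mol is the median size of a difference's change, 1.3 kcal/mol that of a reaction energy's shift; in eight pairs out of ten the change is 1.2 kcal/mol or less; a lower member can be named in the gas phase in 87 pairs: in the conductor-like model of acetonitrile the same member is lower in 80, the other in none, and the call is too close in 7; this pair was itself counted.

Given a further pair from this class, take the difference in the conductor-like model of acetonitrile to be its value in the gas phase: within 1.2 kcal/mol of that value eight times out of ten; the ranking is kept in 80 of 87 ranked pairs; the 0.6 kcal/mol of a difference compares with 1.3 kcal/mol for a reaction energy on its own: at least double; whether the continuum model is right in itself, these counts do not say.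

For this pair the rule is off by 0.6 kcal/mol, a miss within the 1.2 kcal/mol that covers eight pairs in ten; the ranking is the same both times: the dimethoxymethyl member lies lower in the gas phase and in the conductor-like model of acetonitrile.

How often such an estimate holds was counted on some computed cases of the class; for further cases it may hold less often.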